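`C[N+:9]([C-:6](c1ccccc1F)[CH:3]=[CH2:1])=[CH2:8]>>C[N:9]1[C:6](c2ccccc2F)=[CH:3][CH2:1][CH2:8]1`

`C[N+:9]([C-:6](OC(F)(F)F)[CH:3]=[CH2:1])=[CH2:8]>>C[N:9]1[C:6](OC(F)(F)F)=[CH:3][CH2:1][CH2:8]1`

As drawn, from left to right, either reaction is a 1,5-electrocyclisation of a C-vinyl azomethine ylide.

One thing differs between the two structures: the group on C6. In the 2-fluorophenyl member it is a 2-fluorophenyl ring, attached through a ring carbon, with fluorine on the neighbouring ring carbon. In the trifluoromethoxy member it is a trifluoromethoxy group, attached through its oxygen. The rest is common to both reactants. N9 carries a methyl group and a formal positive charge and is double-bonded to the methylene carbon C8. C6 carries the formal negative charge and is bonded to N9 and C3, and C3 is double-bonded to the terminal carbon C1. In both members the one new bond is C8-C1, and no bond breaks outright. C6-C3 rises to a double bond, while N9-C8 and C3-C1 each drop to a single bond. Each product is a neutral five-membered ring with one nitrogen, a dihydropyrrole. The ring runs N9, C6, C3, C1, C8 and back to N9, with the methyl group on N9. The changed group sits on C6, an end of C6-C3 and neither end of C8-C1: C3 stands between it and C1, N9 between it and C8.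

Gaps of 1.0 kcal/mol or less are left uncalled; every barrier below is an electronic energy in the gas phase; for either member a barrier is the height above the reactant at its lowest located minimum; one set of geometries, from B3LYP-D3(BJ)/def2-SVP, serves both levels.

The 2-fluorophenyl member comes to a barrier of 11.9 kcal/mol at B3LYP/def2-SVP, the trifluoromethoxy member to one of 10.5 kcal/mol; between the two lies a gap of 1.4 kcal/mol, the trifluoromethoxy member being the lower.

The barriers at B3LYP-D3(BJ)/def2-SVP are 12.0 kcal/mol for the 2-fluorophenyl member and 10.4 kcal/mol for the trifluoromethoxy member; the gap is 1.6 kcal/mol, and the lower barrier is the trifluoromethoxy member's.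

The 2-fluorophenyl member's barrier moves by +0.1 kcal/mol from B3LYP/def2-SVP to B3LYP-D3(BJ)/def2-SVP, the trifluoromethoxy member's by -0.1 kcal/mol; the gap between the two, counted as the trifluoromethoxy member's barrier less the 2-fluorophenyl member's, changes from -1.4 kcal/mol to -1.6 kcal/mol, by 0.2 kcal/mol.

Taking the counted pairs of the class together, 123 pairs of 79 reactions, a gap moves by 0.1 kcal/mol in the median where a barrier moves by 0.2 kcal/mol (sizes alone), and by 0.6 kcal/mol or less in eight pairs of ten; counted over the 65 pairs whose gap is called at B3LYP/def2-SVP: the same order at B3LYP-D3(BJ)/def2-SVP in 59, the other order in none, too close to call in 6; this pair is among those counted.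

When a further pair of the class is taken up, take the gap at B3LYP/def2-SVP as the estimate of the gap at B3LYP-D3(BJ)/def2-SVP, usually to within 0.6 kcal/mol; a single barrier is another matter: its median move, 0.2 kcal/mol, is at least twice the gap's, 0.1 kcal/mol; what is counted is what the change of level does to a pair's gap, not the error of either level.

This pair's own move of the gap, 0.2 kcal/mol, lies within the 0.6 kcal/mol that covers eight cases of ten; and the order stands: the lower barrier is the trifluoromethoxy member's at B3LYP/def2-SVP and at B3LYP-D3(BJ)/def2-SVP.

How often such an estimate holds was counted on some computed cases of the class; for further cases it may hold less often.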